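Student: If I see only the two structures, how high a barrier and what kind of transition state should I picture for this step?

Tutor: Let me start with somebody who tried just that. The forecaster thought at once of an acyl group handed over within one molecule while a small ring closes. You can follow this on the drawn structures. The reactant is `N[C:1](N[O:8][C:9](=O)O)=[O:6]` and the product is `N[C@@:1]1([O:6][C:9](=O)O)N[O:8]1`. In the reactant, O8 sits on a nitrogen that is bonded to C1, and O8 also carries the carboxyl carbon C9. In the product, C1, that nitrogen and O8 make a ring of three atoms, and O6 now carries C9. That means C1-O8 forms, C9-O6 forms and C9-O8 breaks, while C1-O6 drops to a single bond.

The forecaster reasoned that a four-centre arrangement should give poor overlap between the lone pairs and the breaking bond. It reasoned that O8 would have to pivot onto C1 at an acute angle, since the nitrogen between them fixes their distance. From both points it expected a costly climb. The forecaster argued that the product, a small ring with a weak nitrogen-oxygen bond and without the carbonyl double bond, should lie high above the reactant. The forecaster concluded that the transition state would therefore be pushed toward the product side, with the forming bonds advanced. It expected C1-O8 to be the shorter of the two new bonds, because ring closure was thought to be the most advanced motion.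

Now to the calculation, beginning with geometry. At the saddle point the reacting atoms form a ring of four atoms, and the optimised structure has a C1-O8 distance of 1.89 Å at the transition state. On this ring-closing contact, the forecast of 1.85 Å for C1-O8 came out 0.04 Å too short, which counts as a hit. The other new bond comes next: the same structure shows a C9-O6 distance of 1.49 Å. The forecast of 1.90 Å for C9-O6 came out 0.41 Å too long. The departing bond completes the set with a C9-O8 distance of 1.97 Å.

How far has each bond come? A word on terms: by bond order is meant the Wiberg bond order in the IAO basis, by charge the IAO charge, at B3LYP-D3(BJ)/def2-SVP. In these terms C1-O8 stands at 29% of its change in bond order at the transition state, and C9-O6 stands at 71% of its change in bond order. For the breaking bond, C9-O8 stands at 70% of its change in bond order. The guess that ring closure would be the most advanced motion, with C1-O8 the shorter new bond, does not hold. Over the set, the three forming and breaking bonds have made 57% of their change in bond order on average. As for where the saddle point lies along the path, the blind forecast that the transition state would be late does not hold: the transition state is central.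

That leaves the energies, and they need a convention: unless something else is named, an energy here is an electronic energy at ωB97M-V/def2-TZVP on geometries from B3LYP-D3(BJ)/def2-SVP in the gas phase, and a barrier is counted from the minimum at the reactant end of the path. Between the two minima the computed path has a 32.1 kcal/mol reaction energy in electronic energy between the minima at the two ends of the path at ωB97M-V/def2-TZVP//B3LYP-D3(BJ)/def2-SVP in the gas phase. The climb to the saddle point is a barrier in electronic energy above the minimum at the reactant end of the path at ωB97M-V/def2-TZVP//B3LYP-D3(BJ)/def2-SVP in the gas phase that comes to 57.3 kcal/mol. For the height of this step, the blind forecast of 52.0 kcal/mol for the barrier in electronic energy above the minimum at the reactant end of the path at ωB97M-V/def2-TZVP//B3LYP-D3(BJ)/def2-SVP in the gas phase came out 5.3 kcal/mol too low.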